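Note to self, groups on the reacting atoms as drawn, for a pair of ketenes: `CC[CH:5]=[C:6]=O.CC(C(C)C)=[C:3]=[O:2]>>CC[C@@H:5]1[C:6](=O)[O:2]/[C:3]1=C(/C)C(C)C`. In `CC[CH:5]=[C:6]=O`, C5 carries an ethyl group and one hydrogen and is doubly bonded to C6, the carbonyl carbon of this ketene, whose oxygen bears no label. In `CC(=[C:3]=[O:2])C(C)C`, the terminal carbon bears no label and carries a methyl group and an isopropyl group, with no hydrogen on it. That carbon is doubly bonded to C3, and C3 is doubly bonded to O2. So the labels sit on the carbon-carbon double bond of the ethyl-bearing ketene and on the carbon-oxygen double bond of the other one.

Now the product. It has a four-membered ring. Going round it: C5, C6, O2, C3, and back to C5. Each ketene puts two atoms into that ring, and no atom leaves. C6 keeps its unlabelled oxygen as a carbonyl group outside the ring, and O2 is now the ring oxygen between C6 and C3. C3 keeps its double bond to the carbon with the methyl and isopropyl groups, so that double bond now stands outside the ring, drawn with a defined geometry. C5 ends up with four different substituents: hydrogen, the ethyl group, C6 and C3. The drawing gives it a defined configuration. The ethyl, methyl and isopropyl groups stay as they are in the drawing.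

Energies are electronic, at B3LYP-D3(BJ)/def2-SVP; the barrier is counted from the complex of the two partners; each number in a solvent rests on single points at the gas-phase geometries and is set against the gas phase; 0.5 kcal/mol or less counts as about the same.

For this step the calculation gives a barrier of 21.4 kcal/mol in the gas phase.

The conductor-like model lowers the barrier by 6.0 kcal/mol in acetonitrile and lowers it by 3.1 kcal/mol in toluene.

SMD lowers the barrier by 5.9 kcal/mol in acetonitrile and lowers it by 2.4 kcal/mol in toluene.

Between the conductor-like model and SMD the barrier differs most for toluene: by 0.7 kcal/mol, SMD's being the higher.

Charges are IAO charges.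

As drawn, the labelled atoms are C5 and C6, the two carbons of the double bond in `CC[CH:5]=[C:6]=O`, and C3 and O2, the carbonyl carbon and oxygen of `CC(=[C:3]=[O:2])C(C)C`; C5-C3 forms, C6-O2 forms, C5-C6 drops to a single bond and C3-O2 drops to a single bond.

The labelled atoms bear about as much charge, whatever its sign, at the transition state as at the reactant end of the path.

Of every 100 steps computed alike whose labelled atoms bear about as much charge, signs aside, at the transition state, acetonitrile in the conductor-like model lowers the barrier in 51, leaves it about the same in 33 and raises it in 16: this step is one of the 51 with the lower barrier; in SMD acetonitrile lowers this step's barrier.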